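`O=[C:8]=[CH:4]Br.Fc1ccc([CH:6]=[O:7])cc1>>O=[C:8]1[C@@H:4](Br)[C@@H:6](c2ccc(F)cc2)[O:7]1`

`C[CH:4]=[C:8]=O.Fc1ccc([CH:6]=[O:7])cc1>>C[C@@H:4]1[C:8](=O)[O:7][C@@H:6]1c1ccc(F)cc1`

Each of the two reactions drawn here, read from left to right, is a [2+2] cycloaddition of a ketene with a carbonyl compound to a beta-lactone.

Same in both: the aldehyde partner, para-fluorobenzaldehyde, with C6 as its carbonyl carbon and O7 as its carbonyl oxygen. Same too: the ketene core, where C8 is the central carbon, double-bonded to C4 on one side and to its own oxygen on the other. The bond changes also carry over. Two bonds form, C4-C6 and C8-O7, joining ketene carbon C4 to the aldehyde carbon and ketene carbon C8 to the aldehyde oxygen. No atom pair comes apart: C4-C8 drops to a single bond, and C6-O7 drops to a single bond.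

The one group that changes sits on C4: the bromo member has a bromine atom there, the methyl member a methyl group. In both, that group stands directly on an atom that gains a bond, and C4 also keeps its hydrogen. The fluorine is further off, para to C6 on the aromatic ring.

Each product is a beta-lactone, a four-membered ring. Its ring atoms run C4, C6, O7, C8, and C8 is the lactone carbonyl carbon, still holding its exocyclic oxygen. C6 holds a hydrogen and the aromatic ring.

The two barriers have the same kind of zero: the separated molecules; one set of geometries, from B3LYP-D3(BJ)/def2-SVP, serves both kinds of energy, and the harmonic frequencies come from there too; two barriers that lie 1.0 kcal/mol or less apart count as too close to call; all barriers here come from one level, B3LYP-D3(BJ)/def2-SVP, in the gas phase; a free energy here means 298.15 K and an ideal gas at 1 atm for every molecule; two freely moving molecules have become one body at the saddle point, which trades translation and rotation for vibration, and the free energy counts this trade where the electronic energy does not.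

The bromo member comes to a barrier of 13.9 kcal/mol in electronic energy, the methyl member to one of 18.5 kcal/mol, a gap of 4.6 kcal/mol with the bromo member as the lower.

The barriers in free energy are 27.8 kcal/mol for the bromo member and 32.2 kcal/mol for the methyl member: the two lie 4.4 kcal/mol apart, and the bromo member has the lower barrier.

Between electronic energy and free energy the two barriers move by +13.9 kcal/mol (the bromo member) and +13.7 kcal/mol (the methyl member); taken as the methyl member's barrier less the bromo member's, the gap is +4.6 kcal/mol in electronic energy and +4.4 kcal/mol in free energy, a move of 0.2 kcal/mol.

Over 461 counted pairs, made of 357 reactions of this class, a gap moves by 0.3 kcal/mol in the median where a barrier moves by 14.1 kcal/mol (sizes alone), and by 0.8 kcal/mol or less in eight pairs of ten; among the 338 pairs with a called gap in electronic energy the order is the same in free energy for 325, the other way round for none and too close to call for 13; this pair is one of those counted.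

As for a further pair of this class, the gap in electronic energy carries over to free energy as it is, within 0.8 kcal/mol in eight cases of ten; against a gap's 0.3 kcal/mol, a barrier's own median move is 14.1 kcal/mol: twice as much or more; what is counted is what the change of the kind of energy does to a pair's gap, not the error of the harmonic treatment.

The gap of this pair moves by 0.2 kcal/mol, which lies within the 0.8 kcal/mol that covers eight cases of ten; the pair's order holds: the bromo member has the lower barrier in electronic energy and in free energy.

How often such an estimate holds was counted on some computed cases of the class; for further cases it may hold less often.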